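What can be read off the drawing without any number? One reactant is `CC(C)O`, labelled `C[CH:8](C)[OH:9]`. Its reacting carbon C8 carries two methyl groups, one hydrogen and the hydroxyl oxygen O9, and O9 carries H9. The other reactant is `CC(O)[N:2](C)C`. Its nitrogen N2 bears two methyl groups and a carbon that itself holds a methyl and a hydroxyl group. The products are `C[CH2:8]C` and `CC(O)[N+:2](C)(C)[O-:9]`. Setting the two sides next to each other gives four changes. N2-O9 forms and C8-H9 forms. O9-H9 breaks and C8-O9 breaks. In the product O9 sits on N2 alone, with a formal negative charge against a formal positive charge on N2, and the former H9 sits on C8.

What would one say about the saddle point from the drawing alone? The forecaster reasoned that the oxygen of an alcohol is a poor electrophile. It reasoned further that moving a hydrogen between two neighbouring atoms over a breaking sigma bond has poor orbital overlap, so the barrier should be very high. The forecaster pictured C8 as a centre of cationic or radical character separating from a hydroxyl-like oxygen that nitrogen captures. It thought the two methyl groups on C8 would stabilise charge build-up and would favour cleavage of the carbon-oxygen bond. The forecaster expected that bond to be largely broken while H9 would still be partly attached to O9 and some distance from C8. It concluded that the breaking of C8-O9 should be further along than the making of C8-H9.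

Bond orders (Wiberg, IAO basis) and IAO charges are ours, at B3LYP-D3(BJ)/def2-SVP on the geometries of the RGD1 data set. The saddle point and the energies are that set's own: electronic energies at B3LYP-D3/TZVP in the gas phase, each side as the set optimised it, each molecule on its own. The set assigned the saddle point to this reaction with a trained classifier, and it reports no path followed from it at a DFT level.

How long are the four bonds at the saddle point? The optimised structure has N2-O9 at 1.99 Å and C8-H9 at 1.31 Å and O9-H9 at 1.12 Å and C8-O9 at 2.17 Å at the transition state. For the breaking bond to carbon, the forecast of 2.10 Å for C8-O9 is 0.07 Å shorter than the calculated value and counts as a hit. The forecast of 1.45 Å for C8-H9 is 0.14 Å longer than the calculated value and counts as a hit.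

Lengths alone leave open what share of its change each bond has made. On that question, C8-O9 has made 59% of its change in bond order, and C8-H9 has made 39% of its change in bond order. The bond to nitrogen and the bond from oxygen to hydrogen need the same check: N2-O9 has made 30% of its change in bond order, and O9-H9 has made 40% of its change in bond order. Comparing the two bonds at C8: the forecast that C8-O9 would be further along than C8-H9 at the transition state holds: at the transition state, C8-O9 is further along than C8-H9; by the shares of their change, 59% for C8-O9 and 39% for C8-H9. Where does that place the saddle point between the two sides? The four forming and breaking bonds have made 42% of their change in bond order on average, and the transition state is central.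

How high is the climb? The calculation finds a barrier of 80.7 kcal/mol above the separate reactants. As to that height, the blind forecast of 95.0 kcal/mol for the barrier lies 14.3 kcal/mol over the calculated value. How do the two sides compare? The step has a 36.2 kcal/mol reaction energy. For the way back there remains a 44.4 kcal/mol reverse barrier above the separate products. A second calculation, at the more reliable ωB97M-V/def2-TZVP//B3LYP-D3(BJ)/def2-SVP and with each molecule at its lowest located minimum, gives this step a forward barrier of 94.1 kcal/mol.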